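The problem as it is set: `C=[CH:9][C:4](=O)[NH:7]C(C)N>>CC(N)[N:7]=[C:4]=O.C=[CH2:9]`. Here the reactant `C=[CH:9][C:4](=O)[NH:7]C(C)N` gives the two products `CC(N)[N:7]=[C:4]=O` and `C=[CH2:9]`. How high is the barrier, and how long are C9-H7, N7-H7 and C4-C9 at the transition state? The convention of the answer is this: the level is B3LYP-D3/TZVP in the gas phase and the energies are given in electronic energy, unless something else is named; a barrier is counted from the reactant as the data set optimised it on its own. The RGD1 data set gives the energies, at B3LYP-D3/TZVP; ours, on the set's geometries, are the bond orders and charges, at B3LYP-D3(BJ)/def2-SVP; the set assigned the saddle point to this reaction with a trained classifier, and it reports no path followed from it at a DFT level.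

What has to be known at the start is which bonds change, and the drawn structures answer that. In the reactant H7 sits on N7, and C4 carries the carbonyl oxygen, N7 and the vinyl carbon C9. In the products the former H7 sits on C9. So N7-H7 breaks, C4-C9 breaks and C9-H7 forms. N7-C4, drawn single in the reactant, rises to a double bond in the product. The atoms involved are N7, C4, C9 and H7, and they close a ring of four atoms at the saddle point.

What would one say about the height from the structures alone? The forecaster reasoned that a hydrogen shifted within so tight a four-membered arrangement should be electronically poorly matched and costly. It thought that the saturated carbon on N7 and its amino group would be spectators. The forecaster judged that the carbonyl oxygen could help only by taking up the cumulene character developing at C4.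

The calculation gives a barrier of 79.1 kcal/mol in electronic energy at B3LYP-D3/TZVP in the gas phase (above the reactant as the data set optimised it on its own). On that height: the blind forecast of 61.0 kcal/mol for the barrier in electronic energy at B3LYP-D3/TZVP in the gas phase (above the reactant as the data set optimised it on its own) came out 18.1 kcal/mol too low. What lies on the other side of the saddle point? For the two sides the calculation gives a reaction energy of 18.1 kcal/mol in electronic energy at B3LYP-D3/TZVP in the gas phase (between the molecules of the two sides, each as the data set optimised it on its own). For the way back it gives a 61.0 kcal/mol reverse barrier in electronic energy at B3LYP-D3/TZVP in the gas phase (above the separate products, each as the data set optimised it on its own).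

Where does the hydrogen sit at the saddle point? The forecaster expected it closer to nitrogen than to carbon. It reasoned that nitrogen would grip the hydrogen more tightly, and that C9 could accept it only once the carbon-carbon bond had largely given.

The saddle point of the calculation shows lengths of 1.26 Å for C9-H7 and 1.51 Å for N7-H7 and 1.73 Å for C4-C9 at the transition state. On the forming bond: the forecast of 1.48 Å for C9-H7 came out 0.22 Å too long. On the breaking bond to nitrogen: the forecast of 1.32 Å for N7-H7 came out 0.19 Å too short.

Lengths alone do not tell how much bonding is present, so what do the bond orders say? A word on their meaning: the charges are IAO charges and the bond orders are of Wiberg's kind, in the IAO basis, at B3LYP-D3(BJ)/def2-SVP on the data set's geometries. The calculation gives a bond order of 0.49 for C9-H7 at the transition state, beside a bond order of 0.28 for N7-H7 and a bond order of 0.62 for C4-C9. The bond that remains within the isocyanate shows a bond order of 1.49 for N7-C4. On how far each has come: N7-H7 has made 69% of its change in bond order, and C4-C9 has made 37% of its change in bond order. For the new bond, C9-H7 has made 51% of its change in bond order. So C4-C9 lags behind C9-H7, and the forecaster's guess that the carbon-carbon bond would have largely given first did not hold. On the two breaking bonds: at the transition state, C4-C9 is less advanced than N7-H7. Where does that place the saddle point between the two sides? On average, the three forming and breaking bonds have made 52% of their change in bond order on average at the transition state, and this is a central transition state.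

Is the hydrogen handed over with charge on it? The calculation puts 0.28 e on H7 at the transition state, between -0.45 e on N7 and -0.31 e on C9. The carbonyl carbon carries 0.44 e on C4.

The answer: a barrier of 79.1 kcal/mol in electronic energy at B3LYP-D3/TZVP in the gas phase (above the reactant as the data set optimised it on its own); C9-H7 at 1.26 Å and N7-H7 at 1.51 Å and C4-C9 at 1.73 Å at the transition state.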